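A phenyl ring and a furan ring sit on the reacting atoms of this step: `c1cc[c:4]([O:2]/[CH:5]=[N:1]/c2ccco2)cc1>>c1cc[c:4]([N:1](c2ccco2)[CH:5]=[O:2])cc1`. As drawn, from left to right, this step is a Chapman rearrangement.

What is the reactant? It is `[CH:5](=[N:1]\c1ccco1)/[O:2][c:4]1ccccc1`, and neither it nor the product carries a formal charge. C4 is a ring carbon of the phenyl group and is bonded to O2. O2 links C4 to C5, a carbon with one hydrogen, and C5 is double-bonded to N1.

What sits around the reacting atoms? The two ring carbons beside C4 each carry a hydrogen, and the phenyl ring bears no other substituent. N1 carries the furan ring through the ring carbon next to the furan oxygen.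

What is the product? It is `[O:2]=[CH:5][N:1]([c:4]1ccccc1)c1ccco1`, an isomer of the reactant. N1 carries three groups here: the phenyl ring through C4, the furan ring, and a formyl group made up of C5 and O2.

Which bonds change? C4-N1 forms and C4-O2 breaks. O2-C5 rises to a double bond, and C5-N1 drops to a single bond.

Barriers are told in electronic energy, at B3LYP-D3(BJ)/def2-SVP; each barrier stands above the reactant at its lowest located minimum; no structure was relaxed in a solvent model: each such model acts on the gas-phase geometries as they are. From the gas phase to a conductor-like polarizable continuum model of toluene this step's barrier goes from 47.7 kcal/mol to 47.0 kcal/mol: a change of -0.7 kcal/mol. Across the 151 steps counted in this class, a median shift of -1.1 kcal/mol is found, and a span of -1.9 kcal/mol to -0.6 kcal/mol for eight of ten; this step belongs to those counted and lies within that span. Turning to a further step of this class, the barrier in the conductor-like model of toluene is estimated as the one in the gas phase less 1.1 kcal/mol; that estimate has a margin of 0.8 kcal/mol, the farthest that the span runs from its median; that margin is on the change of medium alone; with 0.8 kcal/mol of margin on 1.1 kcal/mol, eight cases of ten share the sign of the shift, while its size runs from -1.9 kcal/mol to -0.6 kcal/mol. For the step at hand, 47.7 kcal/mol less 1.1 kcal/mol gives 46.6 kcal/mol, and the calculation in the conductor-like model of toluene has 47.0 kcal/mol; the gap, 0.4 kcal/mol, lies inside the margin; the barrier in the gas phase, left as it is, lies 0.7 kcal/mol from the value computed in the conductor-like model of toluene.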